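`O=C1[C@H]([S@+:7](CCc2ccccc2)[O-:1])[C@@H](c2ccc([O-])cc2)N1c1ccc(F)cc1.[Br:3][CH2:6]C=C`

O1-C6 and C6-Br3 are the two bonds at issue in `O=C1[C@H]([S@+:7](CCc2ccccc2)[O-:1])[C@@H](c2ccc([O-])cc2)N1c1ccc(F)cc1.[Br:3][CH2:6]C=C>>C=C[CH2:6][O:1][S@@+:7](CCc1ccccc1)[C@H]1C(=O)N(c2ccc(F)cc2)[C@@H]1c1ccc([O-])cc1.[Br-:3]`. On the left, O1 is the negatively charged oxygen on the sulfur S7 of the substrate, and C6 is the methylene carbon of the allyl bromide, bonded to Br3. On the right, O1-C6 is a new bond, C6-Br3 is lost, and Br3 stands as bromide. The substrate also bears a negatively charged oxygen on one of its aryl rings, and that oxygen is unchanged in the product. The four-membered ring with its carbonyl group appears on both sides. As drawn, the step is a halide displacement at carbon by an anion.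

How high is the saddle point between these two sides? How many numbers does that height have, and what separates them? Here, energies are gas-phase electronic energy, measured from the separated molecules, unless noted. The neural network potential OrbMol v2 provided both energies and geometries. The substrate and the allyl bromide face a barrier of 21.8 kcal/mol in electronic energy above the separate molecules. The path was traced from one starting conformer.

What happens to that height when the kind of energy changes? Free energy is the next kind available, with the low modes treated after Grimme. That treatment counts each vibration as something between an oscillator and a free rotor, and the softer the vibration, the closer it stands to the rotor. The same saddle point then carries a barrier of 35.6 kcal/mol in free energy (298 K, 1 atm, Grimme's treatment of low modes) above the separate molecules. Free energy instead of electronic energy lifts the barrier from the separate molecules by 13.8 kcal/mol.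

From where is the barrier counted? The two partners also form a minimum of their own, and that minimum offers a second zero for the count. A further number for this saddle point is a barrier of 32.7 kcal/mol in electronic energy above the partners' complex. Counting from the complex of both partners instead of the separated molecules puts 10.9 kcal/mol on the electronic barrier. The counterpart in the other kind of energy is a barrier of 32.8 kcal/mol in free energy above the complex of both partners. The potential was trained to match ωB97M-V/def2-TZVPD.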